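`[CoH:5]<-1(<-[C-:1]#[O+])(<-[C-]#[O+])(<-[C-]#[O+])<-[CH:3](=[CH2:4]1)[C@@]1(C)COC(=O)[C@]21C(=O)C=C(c1ccccc1)O2`

The spiro core stays the same on both sides of the step: a lactone ring with a methyl group on the carbon beside the spiro centre, joined at that centre to a furanone ring that carries a phenyl group. The change sits at the vinyl group on the methyl-bearing carbon, where C3 is the inner alkene carbon and C4 the terminal one: `[CoH:5]<-1(<-[C-:1]#[O+])(<-[C-]#[O+])(<-[C-]#[O+])<-[CH:3](=[CH2:4]1)[C@@]1(C)COC(=O)[C@]21C(=O)C=C(c1ccccc1)O2>>[Co:5](<-[C-]#[O+])(<-[C-:1]#[O+])([CH2:4][CH2:3][C@@]1(C)COC(=O)[C@]21C(=O)C=C(O2)c1ccccc1)<-[C-]#[O+]`. What happens here is a hydride shift from cobalt to the inner carbon of a bound alkene. At the start Co5 carries three carbon monoxide ligands, with C1 as the labelled one, and alongside them the metal carries H5 and the alkene. A neural network potential named OrbMol v2 gave geometries and energies; OrbMol v2 was fitted to ωB97M-V/def2-TZVPD, and a small network taught at that level on similar steps corrected energies and geometries alike. The moving atom is H5, and C4 ends bonded to Co5 as the alkyl carbon. C3-H5 forms, and Co5-H5 and Co5-C3 pass into an agostic contact.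

The drawing leaves several matters open. How does the alkene lie against the metal-hydrogen bond? The alkene starts lined up with the bond from Co5 to H5. Where does the labelled carbonyl carbon stand on the metal? On Co5, C1 starts opposite H5, and at the end it stands beside H5. What holds the migrating hydrogen once it has arrived? At the end H5 and C3 are held by Co5 in an agostic contact, which the drawing does not show. Which spin state applies? The complex was computed as a singlet at all three points. How far did the search extend? One arrangement of the ligands was computed, and no other reactive group of the molecule was tried. This is a single step of the cycle, from a complex taken as formed.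

How far has H5 travelled at the top? Co5-H5 is 1.47 Å at the outset, 1.49 Å at the top and 1.72 Å at the finish, and C3-H5 runs from 1.63 Å at the top to 1.18 Å at the finish. What becomes of the alkene and its hold on the metal? Co5-C3 runs from 2.25 Å through 2.15 Å at the top to 2.21 Å, and C3-C4 passes from 1.36 Å at the outset to 1.40 Å at the top and to 1.50 Å at the finish. At the top Co5-C4 is 2.09 Å, at the finish 1.97 Å. What shape do the atoms around the moving hydrogen take at the top? The angle C4-Co5-H5 is 88° at the top, and the angle Co5-H5-C3 measures 87° at the top.

What does the step cost, and where does it end? Gas-phase electronic energy is meant, counted from the starting minimum. The forward path crosses a barrier that comes to 1.7 kcal/mol. The barrier is that of one starting conformer. The end lies 6.1 kcal/mol below the start, and the product faces an activation barrier of 7.8 kcal/mol for the way back. One barrier of the step, forward or back, lies near the error of the method. Zero-point energy is not part of the electronic energies, and a hydrogen moves in this step. The calculation did not choose which carbon ends on cobalt; the drawing set it.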